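Take this step and read it with me: `CS[C:2](=[S:1])[O:7][CH2:6][CH2:3]CCl>>CS[C:2]([SH:1])=[O:7].ClC[CH:3]=[CH2:6]`. As drawn, from left to right, this step is a Chugaev elimination. Which bonds have to be made and broken? H3-S1 forms, while H3-C3 and C6-O7 break. What are you looking at on the left? One molecule, `CS[C:2](=[S:1])[O:7][CH2:6][CH2:3]CCl`, a dithiocarbonate: C2 carries the thione sulfur S1, a methylthio group and O7, and O7 leads to a three-carbon chain ending in chlorine. C6 is the methylene on oxygen; C3, next along, bears H3 and the chloromethyl group. At the saddle point S1, H3, C3, C6, O7 and C2 form a ring of six atoms. And what is new on the right? Two molecules: in `CS[C:2](=[O:7])[SH:1]`, O7-C2 rises to a double bond, C2-S1 drops to a single bond and S1 bears the former H3; in `[CH2:6]=[CH:3]CCl`, C3-C6 rises to a double bond. Electronic energies in the gas phase, barriers from the reactant at its lowest located minimum; both levels on geometries from B3LYP-D3(BJ)/def2-SVP. The barrier of this step: 40.8 kcal/mol at B3LYP-D3(BJ)/def2-SVP; 38.0 kcal/mol at B3LYP-D3(BJ)/def2-TZVP; the move, -2.8 kcal/mol. In its class, 105 steps computed alike, the same change comes to -1.6 kcal/mol in the median and to between -2.3 kcal/mol and -1.0 kcal/mol in eight of ten: this step lies under the lower end of that span. For a next step computed alike expect the barrier at B3LYP-D3(BJ)/def2-TZVP within 0.7 kcal/mol of its barrier at B3LYP-D3(BJ)/def2-SVP plus the class's median: eight of ten or more of the counted steps lay inside. Left as it stands, this step's 40.8 kcal/mol at B3LYP-D3(BJ)/def2-SVP lies 2.8 kcal/mol from its barrier at B3LYP-D3(BJ)/def2-TZVP; with the median added the sum reads 39.2 kcal/mol and misses by 1.2 kcal/mol: outside the allowance. This step is one of the 105 steps counted.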